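`Fc1ccccc1S[C:9]([O:6][CH2:7][CH:1]=[CH2:2])=[S:3]`

What does "the barrier" mean, when one saddle point seems to carry several different numbers?

Let us begin with the ring of six atoms in which the bonds change: S3, C9, O6, C7, C1 and C2, in the step `Fc1ccccc1S[C:9]([O:6][CH2:7][CH:1]=[CH2:2])=[S:3]>>Fc1ccccc1S[C:9](=[O:6])[S:3][CH2:2][CH:1]=[CH2:7]`. Walk around that ring in the reactant. S3 is double-bonded to C9, C9 is singly bonded to O6, O6 holds the chain at C7, and C1 and C2 share a double bond. The gap in the ring lies between C2 and S3. The fluorinated benzene ring, attached to C9 through its own sulfur atom, stands outside all of this.

Now read across the arrow. S3-C2 forms and O6-C7 breaks. C9-O6 rises to a double bond, and C7-C1 rises to a double bond. S3-C9 drops to a single bond, and C1-C2 drops to a single bond. The step drawn here, read from left to right, is a concerted [3,3] rearrangement of an O-allylic thiono compound to the S-allylic thiolo compound. At the saddle point, the calculation has the six atoms in a chair.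

So there is one saddle point, and two questions stand open. From where do we count the climb to it? And how far does the figure move when the energy comes from another level of theory, on the very same geometries?

We need a convention to begin with. Unless something else is named, an energy here is an electronic energy at ωB97M-V/def2-TZVP on geometries from B3LYP-D3(BJ)/def2-SVP in the gas phase, and a barrier is counted from the reactant at its lowest located minimum. On that footing, the calculation finds a barrier in electronic energy above the reactant at its lowest located minimum at ωB97M-V/def2-TZVP//B3LYP-D3(BJ)/def2-SVP in the gas phase that comes to 28.4 kcal/mol.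

Take the starting point next. The path has a minimum of its own at the reactant end, and a count can start there too. Counted from that point, the same saddle point stands at a barrier in electronic energy above the minimum at the reactant end of the path at ωB97M-V/def2-TZVP//B3LYP-D3(BJ)/def2-SVP in the gas phase that comes to 22.3 kcal/mol.

What happens when we keep the structures and change the method for the energy? With the saddle point and the minima on both sides kept as optimised at B3LYP-D3(BJ)/def2-SVP, the barrier in electronic energy above the reactant at its lowest located minimum in the gas phase comes to 23.1 kcal/mol at B3LYP-D3(BJ)/def2-SVP, 23.7 kcal/mol at B3LYP/6-31G(d), 25.7 kcal/mol at PBE0-D3(BJ)/def2-TZVP, 27.2 kcal/mol at ωB97X-D/6-311+G(d,p) and 28.4 kcal/mol at ωB97M-V/def2-TZVP.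

How far does each of three of these stand from the level at which the geometries were optimised? In electronic energy in the gas phase, the change from B3LYP-D3(BJ)/def2-SVP to B3LYP/6-31G(d)//B3LYP-D3(BJ)/def2-SVP moves the barrier, counted from the reactant at its lowest located minimum, by 0.6 kcal/mol, which counts as about the same. Next, in electronic energy in the gas phase, the change from B3LYP-D3(BJ)/def2-SVP to PBE0-D3(BJ)/def2-TZVP//B3LYP-D3(BJ)/def2-SVP raises the barrier, counted from the reactant at its lowest located minimum, by 2.6 kcal/mol. Finally, in electronic energy in the gas phase, the change from B3LYP-D3(BJ)/def2-SVP to ωB97X-D/6-311+G(d,p)//B3LYP-D3(BJ)/def2-SVP raises the barrier, counted from the reactant at its lowest located minimum, by 4.1 kcal/mol.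

Where does the step lead? The step shows a reaction energy of -13.5 kcal/mol in electronic energy between the minima at the two ends of the path at B3LYP-D3(BJ)/def2-SVP in the gas phase. It also shows a reaction energy of -13.3 kcal/mol in electronic energy between the minima at the two ends of the path at ωB97M-V/def2-TZVP//B3LYP-D3(BJ)/def2-SVP in the gas phase.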